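Let us start with what is drawn on the board. One partner is `COC(=O)[C:2](C#N)=[N+:8]=[N-:7]`: C2 carries a methyl ester group and a cyano group, and it is joined to N8, which bears the formal positive charge; N7 sits at the end of the chain with the formal negative charge. The other partner is `[CH:3]#[CH:1]`, two carbons, C3 and C1, each with one hydrogen and nothing else on them.

Now we read the product, `COC(=O)[C@:2]1(C#N)[N:8]=[N:7][CH:1]=[CH:3]1`. C2 is joined to C3 and N7 is joined to C1, so a ring closes. Two bonds form: C2-C3 forms, and N7-C1 forms. In the drawing C2-N8 drops to a single bond, and the triple bond between C3 and C1 is left as a double bond. C2 ends with four different neighbours: the ester group, the cyano group, N8 and C3. At the saddle point the reacting atoms form a ring of five atoms, and the ester carbonyl group is s-trans to the reacting C2-N8 double bond.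

The saddle point and the minima on both sides come from one optimisation, at B3LYP-D3(BJ)/def2-SVP in the gas phase. Every other level we look at is a single point on those structures.

What is open, then? How high is the barrier at the level that gave the structures? What does each of the other levels make of the same saddle point? And what does each one say about the reaction energy?

Before any energy goes on the board, our convention: unless something else is named, an energy here is an electronic energy at B3LYP-D3(BJ)/def2-SVP in the gas phase, and a barrier is counted from the separated molecules.

We take the barriers one level after another, and keeping the structures of the saddle point and of the minima on both sides as B3LYP-D3(BJ)/def2-SVP gave them, the barrier in electronic energy above the separated molecules in the gas phase is 16.3 kcal/mol at B3LYP-D3(BJ)/def2-SVP, 19.1 kcal/mol at B3LYP-D3(BJ)/def2-TZVP, 15.6 kcal/mol at PBE0-D3(BJ)/def2-SVP, 21.4 kcal/mol at ωB97M-V/def2-TZVP and 20.4 kcal/mol at ωB97X-D/def2-SVP.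

The reaction energies get their own corner of the board. The geometry's own level yields a reaction energy of -39.8 kcal/mol in electronic energy between the separate, relaxed molecules of the two sides at B3LYP-D3(BJ)/def2-SVP in the gas phase. With the other basis set we have a reaction energy of -35.1 kcal/mol in electronic energy between the separate, relaxed molecules of the two sides at B3LYP-D3(BJ)/def2-TZVP//B3LYP-D3(BJ)/def2-SVP in the gas phase. Next we write down a reaction energy of -48.0 kcal/mol in electronic energy between the separate, relaxed molecules of the two sides at PBE0-D3(BJ)/def2-SVP//B3LYP-D3(BJ)/def2-SVP in the gas phase. Then comes a reaction energy of -41.9 kcal/mol in electronic energy between the separate, relaxed molecules of the two sides at ωB97M-V/def2-TZVP//B3LYP-D3(BJ)/def2-SVP in the gas phase. The remaining entry is a reaction energy of -44.9 kcal/mol in electronic energy between the separate, relaxed molecules of the two sides at ωB97X-D/def2-SVP//B3LYP-D3(BJ)/def2-SVP in the gas phase.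

Now the shifts of the barrier, in the same order of levels. Set against B3LYP-D3(BJ)/def2-SVP, B3LYP-D3(BJ)/def2-TZVP//B3LYP-D3(BJ)/def2-SVP raises the barrier, counted from the separated molecules, by 2.8 kcal/mol, both in electronic energy in the gas phase. Set against B3LYP-D3(BJ)/def2-SVP, PBE0-D3(BJ)/def2-SVP//B3LYP-D3(BJ)/def2-SVP moves the barrier, counted from the separated molecules, by 0.8 kcal/mol, which counts as about the same, both in electronic energy in the gas phase. Set against B3LYP-D3(BJ)/def2-SVP, ωB97M-V/def2-TZVP//B3LYP-D3(BJ)/def2-SVP raises the barrier, counted from the separated molecules, by 5.1 kcal/mol, both in electronic energy in the gas phase. Set against B3LYP-D3(BJ)/def2-SVP, ωB97X-D/def2-SVP//B3LYP-D3(BJ)/def2-SVP raises the barrier, counted from the separated molecules, by 4.1 kcal/mol, both in electronic energy in the gas phase.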